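`Cl[C:6]1=[CH:7][CH:8]=[CH:4]C1.FC(F)(F)[CH:3]=[O:5]>>FC(F)(F)[C@H:3]1[C@:6]2(Cl)C[C@@H:4]([CH:8]=[CH:7]2)[O:5]1`

`C[C:6]1=[CH:7][CH:8]=[CH:4]C1.FC(F)(F)[CH:3]=[O:5]>>C[C@@:6]12C[C@@H:4]([CH:8]=[CH:7]1)[O:5][C@H:3]2C(F)(F)F`

As drawn, from left to right, either reaction is a hetero-Diels-Alder reaction of a diene with a heterodienophile.

The chloro member and the methyl member use the same aldehyde and the same ring skeleton in the diene. The aldehyde carries a trifluoromethyl group on its carbonyl carbon C3, and O5 is its carbonyl oxygen. The diene is a five-membered carbon ring with double bonds between C6 and C7 and between C8 and C4, and a methylene carbon closes the ring between C4 and C6. In both reactions two bonds form: C6-C3 and C4-O5. No bond breaks. C6-C7 drops to a single bond, C8-C4 drops to a single bond and C3-O5 drops to a single bond, while C7-C8 rises to a double bond. The one change is the group on C6: a chlorine atom in the chloro member, a methyl group in the methyl member. That group sits directly on a reacting atom, as C6 is one end of the new C6-C3 bond. Each product is a bicycle with C6 and C4 as bridgeheads. The methylene carbon forms one bridge, C7 and C8 form another, and C3 and O5 form the third. The trifluoromethyl group remains on C3, and the chlorine atom or methyl group remains on C6.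

The barriers are told in electronic energy, in the gas phase; the two barriers have one kind of zero: the separated molecules; no lower barrier is named where the two lie within 1.0 kcal/mol; the energies at both levels rest on the geometries optimised at B3LYP-D3(BJ)/def2-SVP. At B3LYP/def2-SVP the barrier is 15.9 kcal/mol for the chloro member and 14.1 kcal/mol for the methyl member; between the two lies a gap of 1.8 kcal/mol, the methyl member being the lower. The chloro member's barrier stands at 8.0 kcal/mol and the methyl member's at 6.1 kcal/mol at B3LYP-D3(BJ)/def2-SVP; the gap is 1.9 kcal/mol, and the lower barrier is the methyl member's. Set against B3LYP/def2-SVP, B3LYP-D3(BJ)/def2-SVP moves the chloro member's barrier by -7.9 kcal/mol and the methyl member's by -8.0 kcal/mol; the gap, the methyl member's barrier less the chloro member's, goes from -1.8 kcal/mol to -1.9 kcal/mol: a move of 0.1 kcal/mol. With 509 pairs of 516 reactions of this class counted, barriers move by 7.2 kcal/mol in the median, gaps by 0.3 kcal/mol, each taken without its sign; in eight of ten pairs the gap moves by 0.8 kcal/mol at most; where the gap is called at B3LYP/def2-SVP, in 349 pairs, the order holds at B3LYP-D3(BJ)/def2-SVP in 322, turns in 2 and is too close to call in 25; the count holds this pair too. Turning to a further pair of the class, what the gap is at B3LYP/def2-SVP serves as the estimate at B3LYP-D3(BJ)/def2-SVP, and 0.8 kcal/mol is what eight of ten keep within; the barriers themselves move at least twice as far: 7.2 kcal/mol in the median against 0.3 kcal/mol; these numbers are on the change of level alone, not on how true either level is. Worked on this pair: a move of 0.1 kcal/mol, within the 0.8 kcal/mol that eight of ten keep; the methyl member has the lower barrier at B3LYP/def2-SVP and at B3LYP-D3(BJ)/def2-SVP alike: the order holds.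

How often such an estimate holds was counted on some computed cases of the class; for further cases it may hold less often.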